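`C=[C:3]([OH:8])/[C:7](N)=[C:9](\C)N`

C9-O8 has to be made and C3-O8 has to be broken in `C=[C:3]([OH:8])/[C:7](N)=[C:9](\C)N>>C=[C:3]=[C:7](N)[C:9](C)(N)[OH:8]`. A carbon-oxygen bond forms, a carbon-oxygen bond breaks, a carbon-carbon single bond becomes a double bond and a carbon-carbon double bond becomes a single bond: this step and the other members of its class, steps that start from one molecule, taken from two public data sets and computed anew, share this pattern of bonds. The sorting looks at the changing bonds and at which of them share an atom, at nothing beyond in the molecule; the members hold up to 10 non-hydrogen atoms.

Reading the left side as I would any substrate, I see one open-chain diene. The chain runs from a methylene carbon through C3 and C7 to C9, and a methyl group on C9 ends it. C3 carries the hydroxyl group, whose oxygen is O8. The diene is an enol at C3. C7 and C9 each carry an amino group. C3 and C9 are both bonded to C7, so O8 ends up on the neighbour of the neighbour of C3. C7-C9 drops to a single bond and C7-C3 rises to a double bond. At the saddle point the reacting atoms C3, C7, C9 and O8 form a ring of four atoms. The product is an isomer of the starting material and an allene: C3 is double-bonded to the methylene carbon and to C7, C7 bears its amino group, and C9 is a saturated carbon bearing the hydroxyl group, an amino group and the methyl group.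

Measured from the minimum at the reactant end of the path, the two barriers share one level, B3LYP-D3(BJ)/def2-SVP in the gas phase, which also gave geometries and harmonic frequencies; in this class one molecule passes through the saddle point. The zero-point energy is the vibrational energy left at absolute zero; the saddle point's share less the starting point's is added to the electronic barrier. This step has an electronic barrier of 70.2 kcal/mol; with zero-point energy it stands at 67.4 kcal/mol: a correction of -2.8 kcal/mol. 284 steps of the class are counted: their median correction is -2.5 kcal/mol, and four of five run from -3.2 kcal/mol to -1.6 kcal/mol; this step's correction lies inside that range. To estimate a further step of this class, take 2.5 kcal/mol off its electronic barrier and expect to be within 0.9 kcal/mol, as for at least four in five counted steps. Tried on this step: 70.2 kcal/mol with 2.5 kcal/mol taken off comes to 67.7 kcal/mol; the calculation gives 67.4 kcal/mol: 0.3 kcal/mol off, inside the margin.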